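`C[C:8](C)=[S+:2][O-:1].N#C[C:9]#[C:3]C#N>>C[C:8]1(C)[S:2][O:1][C:3](C#N)=[C:9]1C#N`

`[CH2:8]=[S+:2][O-:1].N#C[C:9]#[C:3]C#N>>N#C[C:9]1=[C:3](C#N)[O:1][S:2][CH2:8]1`

Each of the two reactions drawn here, read from left to right, is a 1,3-dipolar cycloaddition of a sulfine (a thiocarbonyl oxide) to an alkyne.

The single change between the two structures lies at C8: the methyl member carries two methyl groups on that carbon, and the hydrogen member carries two hydrogen atoms there. The rest of the drawing is common to the pair. In each sulfine, C8 is double-bonded to the sulfur S2, and S2 is singly bonded to the oxygen O1, with a formal positive charge on S2 and a formal negative charge on O1. The partner in each reaction is the same alkyne, whose triple bond C9-C3 has a cyano group on each of its two carbons. Two bonds form, C8-C9 and O1-C3, and in the drawing no bond breaks. C8-S2 drops to a single bond, C9-C3 is drawn as a double bond in the product, and the formal charges on S2 and O1 are gone. The varied groups stand directly on C8, an atom of the new bond C8-C9. Each product is a five-membered ring of C8, S2, O1, C3 and C9, with the cyano groups on C3 and C9. In that ring, C8 is a saturated carbon with four single bonds.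

At 1.0 kcal/mol or less a gap counts as too close to call; the level and the medium stay the same throughout: B3LYP-D3(BJ)/def2-SVP, in the gas phase; both kinds of energy rest on the geometries computed at B3LYP-D3(BJ)/def2-SVP, and the harmonic frequencies are computed there too; for either member a barrier is the height above the separated molecules; 298.15 K and 1 atm, ideal gas, are the conditions of the free energies; from two separated molecules a barrier in free energy also counts the free motion that is lost when the two move as one at the saddle point, which the electronic energy leaves out.

The barriers in electronic energy are 7.1 kcal/mol for the methyl member and 10.3 kcal/mol for the hydrogen member; the methyl member's is the lower by 3.2 kcal/mol.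

In free energy the calculation gives 19.1 kcal/mol for the methyl member and 21.5 kcal/mol for the hydrogen member: the two lie 2.4 kcal/mol apart, and the methyl member has the lower barrier.

Going from electronic energy to free energy, the barrier of the methyl member moves by +12.0 kcal/mol, that of the hydrogen member by +11.2 kcal/mol; taken as the hydrogen member's barrier less the methyl member's, the gap is +3.2 kcal/mol in electronic energy and +2.4 kcal/mol in free energy, a move of 0.8 kcal/mol.

Over 562 counted pairs, made of 457 reactions of this class, a single barrier moves by a median of 13.5 kcal/mol, the gap of a pair by a median of 0.4 kcal/mol, signs left aside; eight of ten gaps keep within 0.7 kcal/mol; the order that is called in electronic energy, in 276 pairs, stands in free energy in 221, is turned round in none and is too close to call in 55; this pair is among those counted.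

With a further pair of the class in view, the gap in free energy is estimated as the gap in electronic energy, plus or minus 0.7 kcal/mol in eight cases of ten; a barrier by itself moves by 13.5 kcal/mol in the median, at least twice as far as a gap (0.4 kcal/mol); how true the harmonic treatment is lies outside these numbers.

This pair's gap moves by 0.8 kcal/mol, beyond the 0.7 kcal/mol that eight of ten keep; and the order stands: the lower barrier is the methyl member's in electronic energy and in free energy.

How often such an estimate holds was counted on some computed cases of the class; for further cases it may hold less often.

Oxidised sulfur needs a larger basis than def2-SVP. Outside that comparison, on the same geometries, the more reliable ωB97M-V/def2-TZVP gives electronic barriers of 16.3 kcal/mol for the methyl member and 18.9 kcal/mol for the hydrogen member.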